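`Cl[C:2]1=[CH:3]C[CH:5]=[CH:9]1.O=[N+]([O-])[CH:8]=[CH2:1]`

The bonds change within a ring of six atoms: C3, C2, C9 and C5 of the chlorinated cyclopentadiene `Cl[C:2]1=[CH:3]C[CH:5]=[CH:9]1`, and C8 and C1 of nitroethene `O=[N+]([O-])[CH:8]=[CH2:1]`. The chlorine stands on C2, next to the terminus C3; the other terminus, C5, is bonded to C9, which carries a hydrogen. In the alkene, C8 bears the nitro group and C1 is the methylene end. The two ends of each partner are therefore unlike, and the pairing of ends can go two ways.

In the meta pairing, C3-C8 forms and C5-C1 forms, which places the nitro-bearing carbon beside the same bridgehead as the chlorinated one in the bicyclic product. In the para pairing, C3-C1 forms and C5-C8 forms. Each pairing has an endo and an exo transition state, giving four paths in all: endo meta to `O=[N+]([O-])[C@@H:8]1[CH2:1][C@@H:5]2[CH:9]=[C:2](Cl)[C@H:3]1C2`, exo meta to `O=[N+]([O-])[C@@H:8]1[CH2:1][C@H:5]2[CH:9]=[C:2](Cl)[C@@H:3]1C2`, endo para to `O=[N+]([O-])[C@@H:8]1[CH2:1][C@H:3]2C[C@@H:5]1[CH:9]=[C:2]2Cl`, and exo para to `O=[N+]([O-])[C@@H:8]1[CH2:1][C@@H:3]2C[C@H:5]1[CH:9]=[C:2]2Cl`. Within the diene the changes are common to all four. C3-C2 drops to a single bond, C9-C5 drops to a single bond, and C2-C9 rises to a double bond. The bond between C8 and C1 drops to a single bond as well.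

Three questions are open. How unequal are the two new bonds at each saddle point? How high is each barrier from the common zero? And which difference in barrier belongs to the pairing of ends, which to the endo or exo shape?

The geometries come before the energies. On the endo meta path the optimised saddle point has C3-C8 at 2.38 Å and C5-C1 at 2.10 Å at the transition state of the endo meta path. For its exo counterpart, C3-C8 at the transition state of the exo meta path, 2.33 Å, is longer than C5-C1, 2.13 Å. Turning to the para pairing, C3-C1 at the transition state of the endo para path, 2.07 Å, is shorter than C5-C8, 2.47 Å. In the fourth structure, C5-C8 at the transition state of the exo para path, 2.46 Å, is longer than C3-C1, 2.06 Å. In each of the four cases the methylene end C1 takes part in one new bond and the nitro-bearing C8 in the other.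

A distance alone does not say how far a bond has come, and a convention is needed: bond orders are Wiberg bond orders in the IAO basis and charges are IAO charges, at B3LYP-D3(BJ)/def2-SVP. By that gauge, C3-C1 is further along than C5-C8 at the transition state of the endo para path. Likewise, at the transition state of the exo para path, C5-C8 is less advanced than C3-C1. For the two meta paths the distances given above are all that is stated on this point. As to the position along the reaction coordinate, the transition state is early in all four paths. The charges on the alkene carbons can be set beside these lengths: the endo meta structure carries a charge of -0.27 e on C1 at the transition state of the endo meta path and a charge of -0.12 e on C8. The endo para structure carries a charge of -0.25 e on C1 at the transition state of the endo para path and a charge of -0.14 e on C8.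

For the energies, the level is ωB97M-V/def2-TZVP//B3LYP-D3(BJ)/def2-SVP in the gas phase and the energies are given in electronic energy, unless something else is named; a barrier is counted from the separated molecules. The endo meta path has a barrier on the endo meta path of 11.7 kcal/mol in electronic energy above the separated molecules at ωB97M-V/def2-TZVP//B3LYP-D3(BJ)/def2-SVP in the gas phase. The exo meta path comes to a barrier on the exo meta path of 12.3 kcal/mol in electronic energy above the separated molecules at ωB97M-V/def2-TZVP//B3LYP-D3(BJ)/def2-SVP in the gas phase. What does a change of pairing do within the endo shape? Here going from the endo meta path to the endo para path lowers the barrier in electronic energy above the separated molecules at ωB97M-V/def2-TZVP//B3LYP-D3(BJ)/def2-SVP in the gas phase by 1.7 kcal/mol, from 11.7 kcal/mol to 10.0 kcal/mol. Within the exo shape, the barrier in electronic energy above the separated molecules at ωB97M-V/def2-TZVP//B3LYP-D3(BJ)/def2-SVP in the gas phase on the exo meta path, 12.3 kcal/mol, is higher than that on the exo para path, 11.1 kcal/mol. Across the four, the computed values span a range of 2.3 kcal/mol between the lowest and the highest value of the barrier in electronic energy above the separated molecules at ωB97M-V/def2-TZVP//B3LYP-D3(BJ)/def2-SVP in the gas phase in the series.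

The reaction energies are a separate matter from the barriers. The endo para path shows a reaction energy of -34.4 kcal/mol in electronic energy between the separate, relaxed molecules of the two sides at ωB97M-V/def2-TZVP//B3LYP-D3(BJ)/def2-SVP in the gas phase on the endo para path. The exo para path shows a reaction energy of -34.9 kcal/mol in electronic energy between the separate, relaxed molecules of the two sides at ωB97M-V/def2-TZVP//B3LYP-D3(BJ)/def2-SVP in the gas phase on the exo para path.

What remains is the choice of shape within the para pairing, where the same two bonds form on both paths. In the calculation, going from the endo para path to the exo para path raises the barrier in electronic energy above the separated molecules at ωB97M-V/def2-TZVP//B3LYP-D3(BJ)/def2-SVP in the gas phase by 1.1 kcal/mol, from 10.0 kcal/mol to 11.1 kcal/mol. On the strength of these electronic energies, the endo para path is favoured over the exo para path, of the paths computed.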